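Among the bonds that carry the change in `c1cc(-c2ccoc2)[c:7]([N:5]=[N+:8]=[N-:2])[n:4]c1>>c1cc(-c2ccoc2)[c:7]2[n:5][n:8][n:2][n:4]2c1` are N4-N2, C7-N5 and N8-N2. As drawn, from left to right, this step is an azide-tetrazole ring closure.

Of these three, one is new: N4-N2 forms, between the ring nitrogen N4 and the terminal azide nitrogen N2. C7-N5, drawn as a single bond in the reactant, gains double-bond character, while N5-N8 and C7-N4 become single bonds in the product's Kekulé form. N8-N2 is drawn as a double bond at the open end of the azide group, and in the product it is a bond inside the new ring, still double in the Kekulé form, so its change is one of computed bond order. No connection between atoms is cut in this step. One molecule enters and one leaves, with the same atoms in each.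

The reactant `[N-:2]=[N+:8]=[N:5][c:7]1[n:4]cccc1-c1ccoc1` is a pyridine with two substituents on neighbouring ring carbons. C7, the ring carbon bonded to N4, carries the azide group through N5, and the chain runs on from N5 through N8 to N2. As drawn, N8 bears a formal positive charge and N2 a formal negative charge, while N4 carries no formal charge. The product `c1cc(-c2ccoc2)[c:7]2[n:5][n:8][n:2][n:4]2c1` has no formal charges as drawn. It holds a five-membered ring of four nitrogens and one carbon, fused to a six-membered ring that is the pyridine ring of the reactant. In the labels, the new ring runs from C7 through N5, N8 and N2 to N4 and back to C7, and C7 and N4 are the atoms shared by both rings.

The neighbours of the reacting atoms can be read off directly. N2, bonded to N8 alone in the reactant, has N8 and N4 as its neighbours in the product. N5 has C7 and N8 as its neighbours in both structures. N4 bears no substituent in the reactant, and its other ring neighbour carries hydrogen alone, as do the two ring carbons beyond that one. C7 bears no hydrogen. Its other ring neighbour bears a furan ring, attached through a furan carbon that has no bond to the furan oxygen. The furan atoms carry no labels, and the same furan ring stands on the same ring carbon in the product, one atom from C7.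

Counted from the minimum at the reactant end of the path, the energies are electronic, at B3LYP-D3(BJ)/def2-SVP in the gas phase; how far a bond has come is measured by the share made of its change in Wiberg bond order from end to end of the path. 18.4 kcal/mol up to the saddle point, -2.3 kcal/mol from end to end of the path. The saddle point has N4-N2 at 2.03 Å (bond order 0.40). At the saddle point the forming bond has come 33% of its way; its class, 382 steps computed alike, has a median of 36%, with eight of ten from 23% to 39%: this step lies inside that span. Halved at the median of their reaction energies, +0.9 kcal/mol, these steps show a median of 25% at the saddle points of the half with the lower reaction energies and of 38% in the other half: in this class the bonds have come less far at the saddle points of the steps with the lower reaction energies; this step is of the half with the lower reaction energies. Beside two other classes computed alike, from the most downhill on, each with its median reaction energy and the median of how far the bonds have come at its saddle points: 57 steps of the kind a 1,3-dipolar cycloaddition of an azomethine imine to an alkyne: -58.7 kcal/mol, 24%; 90 steps of the kind a [3,3]-sigmatropic rearrangement of an allylic imidate to an amide (the Overman type): -19.1 kcal/mol, 45%; this step's own class, 382 steps: +0.9 kcal/mol, 36%. Eight of ten or more of the steps of this step's class keep within 13 points of its median; allow for as much on a next step of the class; less far the lower that next step's reaction energy. At the more reliable ωB97M-V/def2-TZVP the median reaction energy for this step's class would be about -5 kcal/mol in place of +0.9 kcal/mol, so over half of the steps counted for it are downhill, not uphill.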